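Look with me at what sits on the reacting atoms in this reaction: `[N-:6]=[N+:8]=[O:2].COc1ccc([C:5]#[CH:9])cc1>>COc1ccc(-[c:5]2[n:6][n:8][o:2][cH:9]2)cc1`. What do you find on the alkyne? C5 bears an aryl ring with a methoxy group para to the alkyne, and C9 bears one hydrogen. As drawn, from left to right, this step is a 1,3-dipolar cycloaddition of nitrous oxide to an alkyne. And the other molecule? It is an unbranched chain of three atoms with N8 in the middle, drawn with a formal positive charge on N8 and a formal negative charge on N6, and neither end, N6 or O2, carries a substituent. Which bonds have to be made? Two: O2-C9 forms at the hydrogen-bearing carbon, and N6-C5 forms at the aryl-bearing carbon. What becomes of the bonds already there? C9-C5, drawn triple in the alkyne, is a ring bond in the product, and O2-N8 and N8-N6, drawn double in the reactant, are ring bonds as well. The product, `COc1ccc(-[c:5]2[n:6][n:8][o:2][cH:9]2)cc1`, is a five-membered ring of those five atoms, and the drawing carries no formal charge on any of them. A barrier is counted from the separated molecules; every barrier here is an electronic energy at B3LYP-D3(BJ)/def2-SVP; a solvent model enters by single points alone, on the geometries optimised in the gas phase. This step's barrier is 24.2 kcal/mol in the gas phase and 25.4 kcal/mol in a conductor-like polarizable continuum model of toluene; that makes a shift of +1.2 kcal/mol. Taking the 99 counted steps of the class together, the median of the shifts is +1.0 kcal/mol, and +0.8 kcal/mol to +1.3 kcal/mol is the span of eight in ten; this step belongs to those counted and lies within that span. With a further step of the class in view, its barrier in the gas phase plus 1.0 kcal/mol stands for the one in the conductor-like model of toluene; the margin on that is 0.3 kcal/mol, the span's greatest distance from the median; the margin speaks of the shift alone and leaves open whether the continuum model is right. For the step at hand, 24.2 kcal/mol plus 1.0 kcal/mol gives 25.2 kcal/mol; in the conductor-like model of toluene the calculation finds 25.4 kcal/mol; the gap, 0.2 kcal/mol, lies inside the margin; had nothing been added, 1.2 kcal/mol would lie between the two.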